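How much energy does this aryl radical need to close its new ring, and where does the step finish? Here is the reaction as drawn: `O[C@@H]1C(C)(C)Oc2c([C@H]1Oc1ccnc(OC[CH:8]=[CH2:5])[c:3]1)cc(C#N)cc2>>C(#N)c1cc2[C@H]([C@@H](C(C)(Oc2cc1)C)O)Oc1[c:3]2[CH2:5][CH:8]COc2ncc1`. In kind, the step is a six-membered ring closure by an aryl radical on an allyl group.

Begin by reading the structures, as you always can with nothing but a pencil. In the reactant, C3 is the ring carbon that carries the radical. It is bonded to two ring carbons, and each of these bears an oxygen. One oxygen holds the allyl group, with C8 as its inner alkene carbon and C5 as its terminal methylene. The other oxygen joins the ring to the fused ring system that carries the cyano group and the hydroxyl group. Which bonds have to change? C5-C3 forms, and C5-C8 becomes a single bond. In the product, the radical sits on C8.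

So what does the transition state look like? How close have C3 and C5 come, and what has happened to the alkene bond? The optimised structures have C5-C3 measuring 2.26 Å at the saddle point and C5-C3 at 1.51 Å at the product end of the path. Beside these stand the alkene values: C5-C8 at 1.32 Å at the path's start, C5-C8 at 1.35 Å at the saddle and C5-C8 at 1.48 Å at the product end.

Now you can turn to the energy: values are gas-phase electronic energy, counted from the starting minimum. The neural network potential OrbMol v2 supplied both geometries and energies. How high is the climb? For this closure the computation yields a barrier of 8.4 kcal/mol. And where does the step finish? The step carries a reaction energy of -33.6 kcal/mol from the first minimum to the last. The path started from a single initial conformer. The potential imitates ωB97M-V in def2-TZVPD.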